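How far along its path does the saddle point of this step lie, and does the step stand with the others of its class?

Let us begin at the reactant end of the path, where every bond is still as drawn and none has started to change. Here is the reaction, with its reacting atoms labelled: `CO[C@@H:1]1[C:9](=O)[CH:4]=[C:3]1C(=O)N(C)C>>CO/[CH:1]=[C:3](/C(=O)N(C)C)[CH:4]=[C:9]=O`. As drawn, from left to right, this step is an electrocyclic ring opening of a cyclobutenone to a vinylketene.

Take the left side of the arrow atom by atom: `CO[C@@H:1]1[C:9](=O)[CH:4]=[C:3]1C(=O)N(C)C`. Its ring has four members, all of them carbon. Going round it we meet C1, C9, C4 and C3, and C3 is bonded back to C1. C1 is the one saturated ring atom, and it carries a hydrogen and a methoxy group. C9 is the carbonyl carbon of the ring, doubly bonded to its oxygen, with C1 and C4 as its ring neighbours. C4 carries a hydrogen and is joined to C3 by the ring's double bond. C3 carries the dimethylamide group, attached through that group's carbonyl carbon.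

Now the right side of the arrow: `CO/[CH:1]=[C:3](/C(=O)N(C)C)[CH:4]=[C:9]=O`. The ring is gone, and an open chain runs from C1 through C3 and C4 to C9. Both sides hold the same atoms, so one molecule is simply rearranging its bonds.

C9-C1 breaks: it is the single bond between the ring's carbonyl carbon and the carbon that bears the methoxy group. That is the one bond lost, and no bond forms between atoms that were unbonded. Three other bonds change their order. C9-C4 rises to a double bond, which leaves C9 as the central carbon of the ketene unit, doubly bonded to C4 on one side and to its oxygen on the other. C3-C1 rises to a double bond. C4-C3 drops to a single bond.

The groups stay on their atoms throughout. In the product the methoxy group and a hydrogen stand on C1, at one end of the new double bond. The dimethylamide group stands on C3, at the other end, and C4 keeps its hydrogen and links that double bond to the ketene unit. At the breaking bond, then, C9 bears the carbonyl oxygen and C1 bears the methoxy group, with the dimethylamide group on C3, the ring neighbour of C1.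

Energies are electronic, at B3LYP-D3(BJ)/def2-SVP in the gas phase, counted from the minimum at the reactant end of the path; how far a bond has come means the share made of its change in Wiberg bond order between the path's two ends. The step has a barrier of 32.9 kcal/mol and a reaction energy of -8.6 kcal/mol. The saddle point in numbers: C9-C1 2.10 Å (bond order 0.41). At the saddle point the breaking bond has come 57% of its way; its class, 632 steps computed alike, has a median of 59%, with eight of ten from 56% to 63%: this step lies at the lower edge of that span, within a point of its end. Halved at the median of their reaction energies, -1.5 kcal/mol, these steps show a median of 58% at the saddle points of the half with the lower reaction energies and of 60% in the other half: in this class the bonds have come less far at the saddle points of the steps with the lower reaction energies; this step is of the half with the lower reaction energies. Its class beside two others computed alike, in the order of their median reaction energies; each gives that median and the median of how far the bonds have come at the saddle points: a 1,3-dipolar cycloaddition of a diazo compound to an alkyne, 233 steps: -44.0 kcal/mol, 27%; a 4 pi electrocyclic ring closure of a pentadienyl cation, 43 steps: -19.5 kcal/mol, 29%; this step's class, 632 steps: -1.5 kcal/mol, 59%. In this step's class the bonds have come within 4 points of the class's median in eight of ten or more of the steps: so much to allow for on a next step of the class; less far the lower that next step's reaction energy.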